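The reaction as drawn is `C[C:7]#[N+:3][CH-:9]/[C:6](C)=[N:5]/c1ccncc1>>C[c:7]1[n:3][cH:9][c:6](C)[n:5]1-c1ccncc1`, and its structures place the groups at once: one methyl group sits on C7, a second methyl group sits on C6, a pyridyl group sits on N5, and a single hydrogen sits on C9. As drawn, from left to right, this step is a ring closure of a C-imidoyl nitrile ylide to an imidazole. The reacting atoms of the reactant form an open chain of five, running C7, N3, C9, C6, N5, with C7 at one end and N5 at the other. C7 is joined to N3 by a triple bond, and N3 carries the formal positive charge. N3 is joined by a single bond to C9, which carries the formal negative charge. C9 is joined by a single bond to C6, and C6 is joined to N5 by a double bond. The pyridyl group is attached to N5 through the ring carbon opposite its ring nitrogen, and none of its bonds changes in this step. One bond forms, C7-N5, and it closes the two ends of the chain into a five-membered ring. C9-C6 gains double-bond character. C6-N5 drops to a single bond. C7-N3, a triple bond in the reactant, is drawn as a ring bond of the imidazole. In the product, `C[c:6]1[cH:9][n:3][c:7](C)[n:5]1-c1ccncc1`, N5 bears the pyridyl group and stands between C6 and C7, C7 keeps its methyl group and now bears N5 as well as N3, and every atom is formally uncharged. Barriers from the reactant at its lowest located minimum, in electronic energy, in the gas phase, on geometries optimised at B3LYP-D3(BJ)/def2-SVP. The barrier of this step: 2.0 kcal/mol at M06-2X/def2-TZVP; 0.8 kcal/mol at ωB97M-V/def2-TZVP; the move, -1.2 kcal/mol. Over 40 steps of the class, computed alike, that change has a median of -1.4 kcal/mol; its middle eight tenths run from -1.9 kcal/mol to +1.0 kcal/mol: this step lies inside that span. The barrier at M06-2X/def2-TZVP with the class's median added came within 2.4 kcal/mol of the barrier at ωB97M-V/def2-TZVP in eight of ten or more of these steps: allow for as much on a next step of the class. On this step itself 2.0 kcal/mol with the median added gives 0.6 kcal/mol, 0.2 kcal/mol from the 0.8 kcal/mol at ωB97M-V/def2-TZVP: within that allowance; taken as it is, the barrier at M06-2X/def2-TZVP misses that at ωB97M-V/def2-TZVP by 1.2 kcal/mol; this step is itself among the 40 steps counted.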